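`C[c:7]1[nH:2][nH:4][n:8]1`

Let us begin with the ring of four atoms in which everything changes: N2, C7, N8 and N4. In the reactant `C[c:7]1[nH:2][nH:4][n:8]1` these four atoms make up the whole ring as drawn, with a methyl group on C7 and one hydrogen each on N2 and N4. In the product `[H]/[N:2]=[C:7](C)\[N:8]=[N:4]\[H]` there is no ring at all: we have an open chain that runs from N2 to C7, on to N8 and on to N4, and both hydrogens sit where they sat in the reactant.

So one bond breaks, N4-N2. The methyl group and the two bonds to hydrogen are untouched. The three ring bonds that remain, C7-N2, C7-N8 and N8-N4, hold the chain of the product, and we let the bond orders speak for them. What do we want to know? How wide has the ring opened at the saddle point, how much of the bond between the two nitrogens is left there, and which side does that picture look like?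

The saddle point and the energies are the RGD1 data set's: electronic energies at B3LYP-D3/TZVP in the gas phase, each side as the set optimised it. The set assigned the saddle point to this reaction with a trained classifier and reports no path followed from it at a DFT level. Bond orders (Wiberg, IAO basis) and IAO charges are ours, at B3LYP-D3(BJ)/def2-SVP on the set's geometries. The set lists the step the other way round, so the barrier at the set's level is counted from the set's energies of the saddle point and of the side told here as the reactant.

For the opening of the ring, the optimised saddle point has an N4-N2 distance of 1.99 Å at the transition state, and with it a bond order of 0.67 for N4-N2. As a share of the change between the two sides, N4-N2 has made 38% of its change in bond order. Around the rest of the ring we find a bond order of 1.28 for C7-N2, a bond order of 1.54 for C7-N8 and a bond order of 1.36 for N8-N4. On which side it looks like: the transition state is early.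

Now the heights. How much does the opening cost? The calculation gives a barrier above the reactant that comes to 33.3 kcal/mol. And how do the two sides compare? The step has a reaction energy of -17.1 kcal/mol. The way back has a reverse barrier above the product that comes to 50.4 kcal/mol.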